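`COC[C:7](COC)=[S+:6][O-:1].FC(F)(F)[C:4]#[C:3]C(F)(F)F`

Two methoxymethyl groups sit on C7 of the sulfine, each joined through its methylene carbon, and one trifluoromethyl group sits on each of the alkyne carbons C3 and C4 in the step `COC[C:7](COC)=[S+:6][O-:1].FC(F)(F)[C:4]#[C:3]C(F)(F)F>>COC[C:7]1(COC)[S:6][O:1][C:3](C(F)(F)F)=[C:4]1C(F)(F)F`. As drawn, from left to right, this step is a 1,3-dipolar cycloaddition of a sulfine (a thiocarbonyl oxide) to an alkyne. On the left stand two molecules. The sulfine `COC[C:7](COC)=[S+:6][O-:1]` is a three-atom chain: C7 is double-bonded to S6, S6 carries a formal positive charge, and O1, singly bonded to S6, carries a formal negative charge. S6 and O1 bear no other substituent, and C7 carries no hydrogen. The alkyne `FC(F)(F)[C:4]#[C:3]C(F)(F)F` has a triple bond between C3 and C4, and its two ends are alike as drawn. On the right stands one molecule, `COC[C:7]1(COC)[S:6][O:1][C:3](C(F)(F)F)=[C:4]1C(F)(F)F`, a neutral five-membered ring with its atoms in the sequence C7, S6, O1, C3, C4. Two bonds form: C7-C4 joins one end of the chain to one alkyne carbon, and O1-C3 joins the other end of the chain to the other alkyne carbon. The double bond C7-S6 drops to a single bond, and the triple bond C4-C3 is drawn as a double bond in the ring. The formal charges on S6 and O1 are gone from the product. In the product, C7 is bonded to S6, C4 and two methylene carbons, O1 is attached to C3 of the ring double bond, and S6 has C7 as its only carbon neighbour. Only the level of the energy changes: the geometries are those of B3LYP-D3(BJ)/def2-SVP; a reaction energy is the difference between the separate, relaxed molecules of the two sides; the energies are electronic, in the gas phase. From B3LYP-D3(BJ)/def2-SVP to B3LYP-D3(BJ)/def2-TZVP this step's reaction energy goes from -72.9 kcal/mol to -50.6 kcal/mol: the reaction energy shifts by +22.3 kcal/mol. Within the class, over 679 counted steps, the shift has a median of +19.0 kcal/mol, eight of ten from +17.7 kcal/mol to +20.7 kcal/mol; among those counted, this step lies over that span. Given a further step of the class, its reaction energy at B3LYP-D3(BJ)/def2-SVP plus 19.0 kcal/mol stands for the one at B3LYP-D3(BJ)/def2-TZVP, allowing 1.7 kcal/mol, as far as that span reaches from the median; that margin is on the change of level alone. Worked on this step, -72.9 kcal/mol plus 19.0 kcal/mol makes -53.9 kcal/mol, against -50.6 kcal/mol at B3LYP-D3(BJ)/def2-TZVP, a gap of 3.3 kcal/mol, outside the margin.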